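In `C[SiH:6](C)[CH2:9]/[CH:5]=[CH:7]/c1cccc(C#N)c1>>C[SiH:6](C)[C@@H:7](c1cccc(C#N)c1)[CH:5]=[CH2:9]`, the bond Si6-C7 has to be made and the bond Si6-C9 has to be broken. The silicon atom, with its two methyl groups and its hydrogen, starts on the methylene carbon C9, at the opposite end of the allyl unit from the aromatic ring, and finishes on C7, the carbon that carries the ring with the cyano group. The step drawn here, read from left to right, is a 1,3-silyl shift of an allylsilane. The drawn double bond changes place in the same step: C5-C7 drops to a single bond and C9-C5 rises to a double bond.

Two questions are open. How high does the saddle point between these two structures stand, and how many different numbers does that one saddle point carry as its barrier? And where does the step end, relative to its start?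

For what follows, energies are given in electronic energy at ωB97M-V/def2-TZVP//B3LYP-D3(BJ)/def2-SVP in the gas phase, unless something else is named, and a barrier is counted from the reactant at its lowest located minimum. For the silicon to pass from C9 to C7, the calculation requires a barrier of 47.0 kcal/mol in electronic energy above the reactant at its lowest located minimum at ωB97M-V/def2-TZVP//B3LYP-D3(BJ)/def2-SVP in the gas phase.

What happens when the geometries stay fixed and only the evaluation of the energy is replaced? On the geometries optimised at B3LYP-D3(BJ)/def2-SVP, the saddle point's and those of the minima on both sides, the barrier in electronic energy above the reactant at its lowest located minimum in the gas phase comes to 47.2 kcal/mol at B3LYP-D3(BJ)/def2-SVP, 47.3 kcal/mol at M06-2X/6-31G(d), 49.4 kcal/mol at ωB97X-D/6-311+G(d,p), 48.1 kcal/mol at ωB97X-D/def2-TZVP and 47.0 kcal/mol at ωB97M-V/def2-TZVP. The reference for comparing these figures is the level on which the geometries themselves were optimised. In the calculation, in electronic energy in the gas phase, the change from B3LYP-D3(BJ)/def2-SVP to M06-2X/6-31G(d)//B3LYP-D3(BJ)/def2-SVP moves the barrier, counted from the reactant at its lowest located minimum, by 0.1 kcal/mol, which counts as about the same. The second comparison keeps the same reference: in electronic energy in the gas phase, the change from B3LYP-D3(BJ)/def2-SVP to ωB97X-D/6-311+G(d,p)//B3LYP-D3(BJ)/def2-SVP raises the barrier, counted from the reactant at its lowest located minimum, by 2.3 kcal/mol. The third keeps it as well: in electronic energy in the gas phase, the change from B3LYP-D3(BJ)/def2-SVP to ωB97X-D/def2-TZVP//B3LYP-D3(BJ)/def2-SVP moves the barrier, counted from the reactant at its lowest located minimum, by 0.9 kcal/mol, which counts as about the same.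

Last comes the surrounding medium, with two solvents, each treated by two continuum models. For the first solvent, going from the gas phase to a conductor-like polarizable continuum model of acetonitrile at B3LYP-D3(BJ)/def2-SVP, in electronic energy, lowers the barrier, counted from the reactant at its lowest located minimum, by 1.4 kcal/mol. In its second treatment, going from the gas phase to the SMD (solvation model based on density) continuum model of acetonitrile at B3LYP-D3(BJ)/def2-SVP, in electronic energy, lowers the barrier, counted from the reactant at its lowest located minimum, by 1.1 kcal/mol. The other solvent enters through the same two kinds of model. In the first of them, going from the gas phase to a conductor-like polarizable continuum model of toluene at B3LYP-D3(BJ)/def2-SVP, in electronic energy, moves the barrier, counted from the reactant at its lowest located minimum, by 0.8 kcal/mol, which counts as about the same. In the second, going from the gas phase to the SMD (solvation model based on density) continuum model of toluene at B3LYP-D3(BJ)/def2-SVP, in electronic energy, moves the barrier, counted from the reactant at its lowest located minimum, by 0.1 kcal/mol, which counts as about the same.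

That leaves the other end of the path, where the silicon is bonded to C7 and the double bond runs from C5 to C9. The step ends with a reaction energy in electronic energy between the minima at the two ends of the path at ωB97M-V/def2-TZVP//B3LYP-D3(BJ)/def2-SVP in the gas phase that comes to 3.9 kcal/mol. The same path shows a reaction energy in electronic energy between the minima at the two ends of the path at B3LYP-D3(BJ)/def2-SVP in the gas phase that comes to 5.3 kcal/mol.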